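How high is the barrier for this step? I turn to the drawing and read it slowly. Here it is: `Cc1cc2nnc(-c3cc[c:1]([I:2])cc3)n2c(C)n1.[Cu:3]<-1(<-[n]2ccccc2-c2cccc[n]21)[N:4]1C(CCC1)=O>>[Cu:3]<-1([c:1]2ccc(-c3nnc4cc(C)nc(C)n43)cc2)([N:4]2CCCC2=O)([I:2])<-[n]2ccccc2-c2[n]1cccc2`. On the organic partner, C1 belongs to a benzene ring and carries I2. The same benzene ring also carries a triazole ring fused to a pyrimidine ring, and that pyrimidine ring bears methyl groups. What happens here is an oxidative addition of an aryl halide to a neutral copper complex. Cu3 is the atom I watch from here on. Both geometries and energies were obtained with OrbMol v2 (a neural network potential).

What does the metal hold at the start? The ligands on Cu3 at the start include bipyridine and a deprotonated pyrrolidinone. The pyridine rings of the bipyridine are joined by a carbon-carbon bond, and both ring nitrogens sit on Cu3. N4 is the ring nitrogen of the pyrrolidinone, bonded to Cu3 and to the carbonyl carbon.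

Which atoms move? As the drawing has it, Cu3-C1 and Cu3-I2 form, and C1-I2 breaks. In the end structure, C1, I2 and N4 all sit on Cu3, and the bipyridine stays in place.

The drawing leaves some things open. Do the partners begin as separate species? The two drawn molecules form one complex at the start. Does the aryl iodide already sit on the metal? At the start the aryl halide lies beside the complex and is not bound to Cu3, so the barrier holds its whole approach. Which spin state applies? All three points were computed with paired spins, as a singlet.

Now I go through the shape. How far has the breaking bond gone? C1-I2 is 2.40 Å at the top, against 2.09 Å at the outset and 3.04 Å at the finish. Has the new carbon bond to the metal formed by the top? Cu3-C1 is 2.07 Å at the top and 1.90 Å at the finish. Has the iodine arrived on the metal by then? Cu3-I2 is 2.54 Å at the top and 2.50 Å at the finish. Does the pyrrolidinone nitrogen stay on Cu3? At the top Cu3-N4 is 1.97 Å, at the finish 1.90 Å. What do the angles at Cu3 do? The angle C1-Cu3-I2 is 62° at the top and 87° at the finish, and the angle N4-Cu3-C1 goes from 93° at the top to 84° at the finish.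

Now I turn to the energies. OrbMol v2 imitates ωB97M-V/def2-TZVPD, and a small network trained at this level on similar steps corrected the electronic energies. Zero-point energy is left out of the electronic energies. Barriers are counted from the starting minimum, as gas-phase electronic energy. The answer to my opening question is a 33.4 kcal/mol barrier. A single arrangement and conformer of the partners was followed, and a lower one may exist. Where does the finish sit against the start? The end lies 27.5 kcal/mol above the start. Does this cover the whole cycle? This is a single step of the cycle, from a complex taken as already formed. Copper holds one nitrogen of the chelating ligand only loosely at the end of this step.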